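How high is the barrier to turning over the amide in this molecule? Here is the drawing: `c1([c:1]([NH:3][C:7]([c:4]2cc3c(c[cH:2]2)OC(C)(CC3)C)=[O:6])c(OS(=O)(c2cc3c(cccn3)cc2)=[O:8])c2c(c(c(O)cc2)C)o1)=O`. The amide nitrogen N3 carries H3 and sits on C1 of a coumarin ring, and the ring carbon beside C1 bears a sulfonate ester whose sulfur holds O8 and a quinoline ring. The carbonyl carbon C7 holds O6 and joins C4 of a benzopyran ring with methyl groups on its saturated part. The moving part is C7-N3. The step is a turn around the carbon-nitrogen bond in an N-aryl amide. Follow the two substituents on the nitrogen. The side of O6 is held by C1 at the start and by H3 at the end. Behind both geometries and energies stands a neural network potential, OrbMol v2.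

The forecaster had the kind of step, the drawing and a short note on the start, and no number. It read C7-N3 as a secondary amide bond, took the start as the usual arrangement with C1 syn to O6 and H3 anti, and took the end as the less favoured form, with the coumarin ring next to the electron-rich benzopyran ring at C4. It reasoned that C1, sitting between the lactone carbonyl and the sulfonate ester, held the coumarin nearly perpendicular to the amide plane, which left the nitrogen lone pair committed to the carbonyl and only slightly weakened by the electron-poor ring. The aryl group on C7, donating through its para ether oxygen, competed modestly with nitrogen, and together these points put the barrier slightly below that of a simple alkyl amide in the gas phase. It thought H3 stayed with the coumarin during the turn, and that any contact with the lactone carbonyl or O8 largely survived. It traced the cost of the end to the amide preference and to crowding between the rings, offset in part by face-to-face dispersion and by relief of repulsion between O6 and the neighbouring oxygens. At the transition state it saw resonance lost and nitrogen pyramidalizing, with C7-N3 stretching.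

Barriers start from the first minimum, as gas-phase electronic energy, unless noted. The calculation arrives at a 10.7 kcal/mol barrier in electronic energy. One starting conformer lies behind the barrier. Beside it stands a free energy barrier of 10.7 kcal/mol at 298 K and one atmosphere (low modes treated after Grimme). The forecast of 16.0 kcal/mol for the barrier in electronic energy proved 5.3 kcal/mol too high. Only one of the two ways over the top was computed. The end lies 2.2 kcal/mol above the start in electronic energy. In free energy at 298 K, end minus start is 2.7 kcal/mol. On end minus start in electronic energy the forecaster named 3.0 kcal/mol, which is 0.8 kcal/mol too high. OrbMol v2 stands in for ωB97M-V/def2-TZVPD.

Now the geometry along the path. C7-N3 comes to 1.46 Å at the saddle, against 1.38 Å at the start and 1.39 Å at the end. The guess for the axis at the saddle point, 1.44 Å, lay 0.02 Å too short. The sum of the three bond angles at N3 is 360° at the start, about 345° at the transition state and 360° at the end. At the transition state the torsion angle O6-C7-N3-H3 comes to 63°; it is about 170° at the start and about 15° at the end, and the torsion O6-C7-N3-C1 reads -76° in the transition structure, against about -5° at the start and about -160° at the end. At the transition state C1 and H3 straddle the carbonyl plane and lean toward O6. O8 is the atom to follow on the sulfonate ester. The contact H3···O8 is 2.1 Å at the start, 2.7 Å at the transition state and 3.2 Å at the end. This contact opens, against the forecaster's guess that it would largely survive the turn. C1-N3 turns as well on the way. At the transition state the departure from flat about C7-C4 comes to about 5°; it is about 5° at the start and about 40° at the end.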